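`c1ccc([C:4]#[N+:5][CH2-:6])cc1.COCC[C:1]#[CH:9]>>COCC[C:1]1=[CH:9][CH2:6][N:5]=[C:4]1c1ccccc1`

`c1ccc([C:4]#[N+:5][CH2-:6])cc1.FC(F)(F)C[C:1]#[CH:9]>>FC(F)(F)C[C:1]1=[CH:9][CH2:6][N:5]=[C:4]1c1ccccc1`

The two reactions shown share their class: either one, taken from left to right as drawn, is a 1,3-dipolar cycloaddition of a nitrile ylide to an alkyne.

The methoxymethyl member and the trifluoromethyl member share one left-hand partner, the nitrile ylide `c1ccc([C:4]#[N+:5][CH2-:6])cc1`: a phenyl ring on C4, then N5 with a formal plus charge, then the methylene carbon C6 with a formal minus charge. The other left-hand partner is a terminal alkyne, `COCC[C:1]#[CH:9]` in the methoxymethyl member and `FC(F)(F)C[C:1]#[CH:9]` in the trifluoromethyl member. In each, C9 is the alkyne carbon that carries hydrogen and C1 is the inner alkyne carbon, which carries the chain. The right-hand side is one molecule, `COCC[C:1]1=[CH:9][CH2:6][N:5]=[C:4]1c1ccccc1` in the methoxymethyl member and `FC(F)(F)C[C:1]1=[CH:9][CH2:6][N:5]=[C:4]1c1ccccc1` in the trifluoromethyl member. Each of these contains a five-membered ring of four carbons and one nitrogen. Both reactions have the same two new bonds on the right: C4-C1 forms and C6-C9 forms. No connection between two atoms is lost. C1-C9 is drawn triple on the left and double on the right, the ylide's triple bond to nitrogen is also drawn double on the right, and the two formal charges are gone. The one group changed is methoxymethyl in one member and trifluoromethyl in the other. On both sides of each reaction it stands on a methylene carbon bonded to C1, which places the group further off, one carbon away from C1.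

Reaction energies are ranked with their signs, the more negative being the lower, and not ranked at 1.0 kcal/mol or less apart; a reaction energy is, for both members, the difference between the separate, relaxed molecules of the two sides, left-hand side subtracted from right-hand side; only the level changes; the reaction energies stay electronic and in the gas phase; the structures of reactants and products were optimised once, at B3LYP-D3(BJ)/def2-SVP, and both levels use them.

For the reaction energy at B3LYP-D3(BJ)/def2-SVP the calculation returns -90.9 kcal/mol for the methoxymethyl member and -92.9 kcal/mol for the trifluoromethyl member; the two differ by 2.0 kcal/mol, with the trifluoromethyl member the lower.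

The reaction energies at ωB97M-V/def2-TZVP are -94.1 kcal/mol (the methoxymethyl member) and -95.8 kcal/mol (the trifluoromethyl member): the trifluoromethyl member is lower in reaction energy by 1.7 kcal/mol.

The difference, the trifluoromethyl member's reaction energy less the methoxymethyl member's, is what a formal exchange would cost or give: the trifluoromethyl member's reaction forwards together with the methoxymethyl member's backwards.

From B3LYP-D3(BJ)/def2-SVP to ωB97M-V/def2-TZVP, -3.2 kcal/mol is the shift of the methoxymethyl member's reaction energy and -2.9 kcal/mol that of the trifluoromethyl member's; with its sign, the difference is -2.0 kcal/mol before and -1.7 kcal/mol after the change, 0.3 kcal/mol apart.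

Within the class (175 counted pairs from 187 reactions), by size, reaction energies shift by 2.7 kcal/mol in the median and differences change by 0.3 kcal/mol; eight in ten differences change by no more than 0.8 kcal/mol; a lower member can be named at B3LYP-D3(BJ)/def2-SVP in 99 pairs: at ωB97M-V/def2-TZVP the same member is lower in 86, the other in none, and the call is too close in 13; that count includes this pair.

In the case of one more pair from this class, take the difference as it stands at B3LYP-D3(BJ)/def2-SVP and use that value at ωB97M-V/def2-TZVP: eight pairs out of ten stay within 0.8 kcal/mol; the ranking is kept in 86 of 99 ranked pairs; the 0.3 kcal/mol of a difference compares with 2.7 kcal/mol for a reaction energy on its own: at least double; agreement between the two settings is counted; the accuracy of either level is a separate matter.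

This pair: a change of 0.3 kcal/mol in the difference, within the 0.8 kcal/mol that covers eight pairs in ten; and the trifluoromethyl member keeps the lower reaction energy from B3LYP-D3(BJ)/def2-SVP to ωB97M-V/def2-TZVP.

How often such an estimate holds was counted on some computed cases of the class; for further cases it may hold less often.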